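A: In `O=[C:8]1[CH2:9][CH:1]=[C:7](F)[CH2:2][O:3]1>>O=[C:8]=[O:3].F[C:7]([CH:1]=[CH2:9])=[CH2:2]` two bonds have to break, C9-C8 and C2-O3, and no pair of separate atoms gets joined.

B: Then what gets made?

A: Multiple bonds. C9-C1 rises to a double bond, C7-C2 rises to a double bond and O3-C8 rises to a double bond, while C1-C7 drops to a single bond.

B: Walk me round the ring as drawn.

A: It has six atoms. C8 is the carbonyl carbon, bonded to the ring oxygen O3 and to the methylene C9. C9 is joined to C1, which carries one hydrogen and is double-bonded to C7. C7 bears the fluorine and is joined to C2, the second methylene, and C2 closes the ring at O3. So this is a cyclic ester with one carbon-carbon double bond in the ring.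

B: Which of the ring oxygen's bonds is cut?

A: The one to C2. C2-O3 breaks, and O3 stays on C8.

B: Which atoms end up where?

A: C8 leaves with O3 and its carbonyl oxygen, and those three atoms make carbon dioxide, `O=C=O`. C9, C1, C7 and C2 remain as a chain of four carbons, the diene `C=CC(=C)F`.

B: Does any hydrogen move?

A: None does. C9 and C2 keep two hydrogens each, C1 keeps its one, and the fluorine stays on C7.

B: And how is the diene arranged?

A: C1 and C7 are its inner pair, joined by a single bond, and C9 and C2 are its two methylene ends. The fluorine is on the inner carbon next to the C2 end.

B: What does the step cost?

A: Each number in a solvent rests on single points at the gas-phase geometries, in electronic energy at B3LYP-D3(BJ)/def2-SVP, and is set against the gas phase; the barrier is counted from the minimum at the reactant end of the path; up to 0.5 kcal/mol counts as about the same.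

A: The calculation finds a barrier of 42.7 kcal/mol in the gas phase.

B: With the conductor-like model, acetonitrile lowers the barrier by 2.7 kcal/mol; toluene lowers it by 1.4 kcal/mol.

A: With SMD, acetonitrile lowers the barrier by 2.3 kcal/mol; toluene lowers it by 0.9 kcal/mol.

B: Which of the two continuum models is used, the conductor-like one or SMD, moves the barrier by no more than 0.5 kcal/mol for either solvent.

A: The charges are IAO charges.

B: The labelled atoms are the ring atoms C8, C9, C1, C7, C2 and O3 as drawn, where C9-C8 and C2-O3 break, C9-C1, C7-C2 and O3-C8 rise to double bonds, and C1-C7 drops to a single bond.

A: The labelled atoms bear about as much charge, whatever its sign, at the transition state as at the reactant end of the path.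

A: In every 100 steps computed alike whose labelled atoms bear about as much charge, signs aside, at the transition state, acetonitrile in the conductor-like model lowers the barrier in 48, raises it in 17 and leaves it about the same in 35: this step belongs to the 48 with the lower barrier; in SMD acetonitrile lowers this step's barrier.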